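`O=[C:1]=[CH2:8].c1csc([C:2]#[CH:6])c1>>O=[C:1]1[CH2:8][CH:6]=[C:2]1c1cccs1`

`O=[C:1]=[CH2:8].N#C[C:2]#[CH:6]>>N#C[C:2]1=[CH:6][CH2:8][C:1]1=O`

The two reactions shown share their class: either one, taken from left to right as drawn, is a [2+2] cycloaddition of a ketene with an alkyne to a cyclobutenone.

Single change between the two: the group on C2, a thiophene ring in the 2-thienyl member, a cyano group in the cyano member. Left-hand side of each: two molecules, ketene and a terminal alkyne. C1 is the carbonyl carbon of ketene, C8 its methylene end. In the alkyne, C6 is the end carbon with its hydrogen, and C2 is the inner carbon, the one carrying the group. Right-hand side of each: one molecule, with a four-membered ring. Reading the labels across, two bonds form in both members: C8-C6 and C1-C2. The ring runs C1, C8, C6, C2. C8-C1, double on the left, drops to a single bond. C2-C6 is triple on the left and double on the right. No bond is gone outright. The group is bonded directly to C2, an atom whose bonds change, on both sides: on the left to the alkyne carbon, on the right to the ring carbon bonded to C1 and double-bonded to C6. The atom attached to C2 is the thiophene ring carbon next to sulfur in the 2-thienyl member and the cyano carbon in the cyano member.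

Right-hand side less left-hand side, taken between the separate, relaxed molecules of the two sides: that is either member's reaction energy; reactants and products keep the structures optimised at B3LYP-D3(BJ)/def2-SVP, where their harmonic frequencies are computed as well; lower means further towards the negative; at 1.0 kcal/mol or less apart, two reaction energies are too close to call; the reaction energies compared come from the single level B3LYP-D3(BJ)/def2-SVP, for the gas phase; in the free energies the temperature is 298.15 K and each molecule is an ideal gas at 1 atm; a product that is one molecule has less free motion than the two reactants had, and only the free energy counts that loss of entropy.

The 2-thienyl member has a reaction energy of -43.5 kcal/mol in electronic energy, the cyano member one of -40.2 kcal/mol; the 2-thienyl member's reaction energy is the lower of the two, by 3.3 kcal/mol.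

In free energy the 2-thienyl member shows a reaction energy of -26.5 kcal/mol, the cyano member one of -25.1 kcal/mol: a difference of 1.4 kcal/mol, and the 2-thienyl member lies lower.

Run the cyano member's reaction forwards and the 2-thienyl member's backwards, on paper: the energy of that exchange is the cyano member's reaction energy less the 2-thienyl member's.

On going from electronic energy to free energy the reaction energy of the 2-thienyl member shifts by +17.0 kcal/mol, the one of the cyano member by +15.1 kcal/mol; the difference was +3.3 kcal/mol and becomes +1.4 kcal/mol: a change of 1.9 kcal/mol.

For this class the count runs over 63 pairs, which draw on 55 reactions: the median sizes are 15.6 kcal/mol for the shift of a reaction energy and 0.6 kcal/mol for the change of a difference; in eight pairs out of ten the change stays at 1.5 kcal/mol or less; of 57 pairs with a lower member in electronic energy, that member is still the lower in free energy in 54, the other one in none, and the call is too close in 3; that count includes this pair.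

If the pair is a new one of this class, no correction is applied: the difference in electronic energy is taken over in free energy, and eight times out of ten that misses by 1.5 kcal/mol or less; the lower member stays the lower in 54 of 57 pairs that can be ranked; the 0.6 kcal/mol of a difference compares with 15.6 kcal/mol for a reaction energy on its own: at least double; agreement between the two settings is counted; the accuracy of the harmonic treatment is a separate matter.

For this pair the rule is off by 1.9 kcal/mol, a miss outside the 1.5 kcal/mol that covers eight pairs in ten; in electronic energy as in free energy, the lower reaction energy belongs to the 2-thienyl member.

How often such an estimate holds was counted on some computed cases of the class; for further cases it may hold less often.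

On the same geometries the more reliable ωB97M-V/def2-TZVP gives electronic reaction energies of -39.8 kcal/mol for the 2-thienyl member and -38.9 kcal/mol for the cyano member. By those values the two reaction energies are too close to rank. In free energy, by the same corrections as above, they become -22.8 kcal/mol for the 2-thienyl member and -23.8 kcal/mol for the cyano member, so there the two reaction energies are too close to rank.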